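`[H]/N=[C:8](N)\[CH:9]=[C:3](\N)[CH:2]=O`

Which of the bonds C8-C2, C8-C9, C3-C2 and C3-C9 are made, and which are broken, in `[H]/N=[C:8](N)\[CH:9]=[C:3](\N)[CH:2]=O>>[H]/N=[C:8](/N)[CH:2]=O.N[C:3]#[CH:9]`? A class means here the same pattern of bonds that form, break or change their order, between the same elements; its members are steps of two public data sets, computed anew.

One bond forms: C8-C2. Two bonds break: C8-C9 and C3-C2. The fourth, C3-C9, is drawn double on the left of the arrow and triple on the right. All four changes belong to the same step, and one molecule gives two.

What does the step start from? The reactant is an open chain of four carbon atoms, joined in the sequence C8, C9, C3, C2, and it carries no formal charge. C8 is an amidine carbon: it bears an imino group and an amino group. C9 bears one hydrogen and is doubly bonded to C3. C3 bears the second amino group of the chain. C2, at the far end, is the carbon of a formyl group, with one hydrogen and a doubly bonded oxygen.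

Which atoms make up the reacting core? At the saddle point the reacting atoms C8, C9, C3 and C2 form a ring of four atoms.

What stays as drawn? The imino group, both amino groups and the carbon-oxygen double bond appear on both sides of the arrow, and no hydrogen passes from one atom to another.

What is new in the products? In `[H]/N=[C:8](/N)[CH:2]=O` the amidine carbon C8 bears the formyl carbon C2 where C9 stood. In `[CH:9]#[C:3]N`, ethynamine, a carbon-carbon triple bond joins C3, with its amino group, to C9, with its hydrogen.

The geometries come from B3LYP-D3(BJ)/def2-SVP; the barriers, electronic energies in the gas phase, count from the minimum at the reactant end of the path.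

At M06-2X/def2-TZVP this step's barrier is 93.8 kcal/mol, at ωB97M-V/def2-TZVP 94.1 kcal/mol: a move by +0.3 kcal/mol.

Over 64 steps of the class, computed alike, that change has a median of -0.1 kcal/mol; its middle eight tenths run from -2.3 kcal/mol to +1.7 kcal/mol: this step lies inside that span.

A small median move, -0.1 kcal/mol: what counts on a next step of this class computed alike is the allowance, 2.2 kcal/mol around the barrier at M06-2X/def2-TZVP with the median added: it held in eight of ten or more of these steps.

For this step the sum is 93.7 kcal/mol and the barrier at ωB97M-V/def2-TZVP 94.1 kcal/mol: 0.4 kcal/mol apart, within the allowance; with nothing added the two barriers lie 0.3 kcal/mol apart; this step is itself among the 64 steps counted.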